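`[H]/N=[C:1](/C)[NH:2][CH2:3][O:9]C`

On C1 of the reactant in `[H]/N=[C:1](/C)[NH:2][CH2:3][O:9]C>>[NH:2]=[CH2:3].[H]/N=[C:1](/C)[O:9]C` sit a methyl group, a nitrogen joined by a double bond and bearing its own hydrogen, and N2. This part of the molecule is an amidine, with C1 as its central carbon. N2 carries one hydrogen and a single bond to C3. C3 is a methylene carbon, and its other neighbour is O9, which bears a methyl group. C3 stands between a nitrogen and an oxygen, and N2 stands between C1 and C3. Nothing in the drawing carries a formal charge, and no ring is drawn on either side of the arrow. Its class: steps of two public data sets, computed anew, in which bonds between the same elements form, break and change their order in the same pattern.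

One molecule goes in and two come out. The reacting atoms are C1, N2, C3 and O9. The bond N2-C1 breaks, and the bond C3-O9 breaks. The new bond C1-O9 forms in the same step, and O9 passes from C3 over to C1 with its methyl group still on it. C3-N2 rises to a double bond. No hydrogen changes its atom, and the methyl group and the imine nitrogen stay on C1. At the saddle point C1, N2, C3 and O9 form a ring of four atoms. That leaves two molecules: methanimine `[CH2:3]=[NH:2]`, with one hydrogen on N2 and two on C3, and the methyl imidate `[H]/N=[C:1](/C)[O:9]C`, in which C1 bears O9 in place of N2.

Barriers from the minimum at the reactant end of the path, in electronic energy, in the gas phase, on geometries optimised at B3LYP-D3(BJ)/def2-SVP. Between B3LYP/def2-SVP and B3LYP-D3(BJ)/def2-SVP this step's barrier moves by -0.8 kcal/mol: from 72.8 kcal/mol to 72.0 kcal/mol. The 143 steps of its class computed alike show -0.3 kcal/mol in the median for that change, eight of ten between -1.0 kcal/mol and +0.3 kcal/mol: this step lies inside that span. Between B3LYP/def2-SVP and B3LYP-D3(BJ)/def2-SVP the class's median move is small, -0.3 kcal/mol: on a next step of this class computed alike it is the allowance that counts: 0.7 kcal/mol around the barrier at B3LYP/def2-SVP with the median added, as in eight of ten or more of these steps. For this step too the sum came within the allowance: 72.5 kcal/mol, 0.5 kcal/mol from its barrier at B3LYP-D3(BJ)/def2-SVP; without the median added the miss is 0.8 kcal/mol; this step is itself among the 143 steps counted.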